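In `C[CH2:9][OH:5].COC(OC)[CH:4]=[O:1]>>C[CH:9]=[O:5].COC(OC)[CH2:4][OH:1]`, the reacting carbon C9 of the alcohol bears a methyl group, the hydroxyl oxygen O5, the hydrogen H9 and one other hydrogen, and O5 carries H5. The reacting carbon C4 of the carbonyl partner bears one hydrogen and the double-bonded oxygen O1, and its neighbour is a carbon with two methoxy groups and one hydrogen.

The step drawn here, read from left to right, is an uncatalysed transfer of two hydrogens from an alcohol to a carbonyl group.

The alcohol is ethanol and the carbonyl partner is an aldehyde, dimethoxyacetaldehyde. H9 passes from C9 to C4: the H9-C9 bond breaks and the new H9-C4 bond forms. H5 passes from O5 to O1: the O5-H5 bond breaks and the new H5-O1 bond forms. C9-O5 rises to a double bond, and ethanol becomes acetaldehyde, with one hydrogen left on C9. C4-O1 drops to a single bond, and the aldehyde becomes dimethoxyethanol, with two hydrogens on C4, H9 among them, and the former H5 on O1.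

The level is B3LYP-D3(BJ)/def2-SVP throughout, and the kind of energy is electronic; each barrier stands above the separated molecules; nothing was optimised in a solvent model: the gas-phase geometries are kept, and the energy in such a model is computed on them as they are.

In a conductor-like polarizable continuum model of acetonitrile this step's barrier is 17.4 kcal/mol; in the SMD (solvation model based on density) continuum model of acetonitrile it is 16.5 kcal/mol; the shift with the change of model is -0.9 kcal/mol.

Among the steps counted for the class, 249 in all, the median of the shifts is -0.8 kcal/mol, and -1.0 kcal/mol to -0.5 kcal/mol is the span of eight in ten; this step, itself counted, lies within that span.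

As for a further step of this class, its barrier in the conductor-like model of acetonitrile less 0.8 kcal/mol stands for the one in the SMD model of acetonitrile, in most cases within 0.3 kcal/mol (so far does the span reach from its median); what the margin covers is the shift's spread among the counted steps, not a model's error.

On the present step 17.4 kcal/mol less 0.8 kcal/mol comes out at 16.6 kcal/mol, and the calculation in the SMD model of acetonitrile has 16.5 kcal/mol, and that leaves 0.1 kcal/mol, inside the margin; had nothing been taken off, 0.9 kcal/mol would lie between the two.

How often such an estimate holds was counted on some computed cases of the class; for further cases it may hold less often.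

On the same geometries the more reliable ωB97M-V/def2-TZVP puts this step's gas-phase barrier 9.2 kcal/mol higher than B3LYP-D3(BJ)/def2-SVP does.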